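Same two molecules, two ways to join them. I have `C/[N+:4]([O-:9])=[CH:6]/C1CC1` and `COC[C:8]#[CH:3]`. In the three-atom unit, C6 carries the cyclopropyl ring and one hydrogen, N4 carries the methyl group, and O9 carries the negative charge. In the other molecule, C8 and C3 share a triple bond. C8 carries the methoxymethyl group. C3 carries only a hydrogen. The two ends of the unit, C6 and O9, have to bond to the two ends of the triple bond. That closes a five-membered ring whichever way round they meet. So the fork is a question of which end goes to which.

I write out one pairing: `C/[N+:4]([O-:9])=[CH:6]/C1CC1.COC[C:8]#[CH:3]>>COC[C:8]1=[CH:3][C@H:6](C2CC2)[N:4](C)[O:9]1`. C6-C3 forms and O9-C8 forms. Oxygen lands on the carbon with the methoxymethyl group, so I call this the substituted carbon at oxygen path. I write out the other pairing: `C/[N+:4]([O-:9])=[CH:6]/C1CC1.COC[C:8]#[CH:3]>>COC[C:8]1=[CH:3][O:9][N:4](C)[C@@H:6]1C1CC1`. C6-C8 forms and O9-C3 forms. Now C6 lands on the carbon with the methoxymethyl group, so this is the substituted carbon at carbon path. On each path C6-N4 drops to a single bond. Each product keeps a double bond between C3 and C8, and the cyclopropyl ring stays on C6.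

Three questions, then. How long are the new bonds at each transition state? Which path has which barrier? What differs between the two saddle points once I have them?

One convention I fix now: the bond orders are of Wiberg's kind, in the IAO basis and the charges are IAO charges, at B3LYP-D3(BJ)/def2-SVP.

I take the substituted carbon at oxygen path. At its saddle point the reacting atoms form a ring of five atoms. The optimised structure has C6-C3 at 2.17 Å and O9-C8 at 2.15 Å at the transition state of the substituted carbon at oxygen path. Now the substituted carbon at carbon path, again with a ring of five reacting atoms. The calculation finds C6-C8 at 2.25 Å and O9-C3 at 2.05 Å at the transition state of the substituted carbon at carbon path. Do these two bonds stand level? At the transition state of the substituted carbon at carbon path, C6-C8 and O9-C3 are about equally far along. How far along the way are the two saddle points? The transition state is early in both paths.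

Now the heights of those two saddle points. Unless the sentence names something else, read every energy as electronic energy at ωB97M-V/def2-TZVP on geometries from B3LYP-D3(BJ)/def2-SVP in the gas phase and every barrier as measured from the separated molecules. In the calculation, from the substituted carbon at oxygen path to the substituted carbon at carbon path the barrier in electronic energy above the separated molecules at ωB97M-V/def2-TZVP//B3LYP-D3(BJ)/def2-SVP in the gas phase goes up by 1.7 kcal/mol, from 11.3 kcal/mol to 13.0 kcal/mol. The substituted carbon at oxygen path is favoured over the substituted carbon at carbon path, of the paths computed.

What sets the two saddle points apart? I begin at C6, the atom that takes a new carbon bond on each path. The charge on C6 at the transition state of the substituted carbon at oxygen path, -0.02 e, and that at the transition state of the substituted carbon at carbon path, -0.03 e, are about the same. Then O9 and the two carbons of the triple bond. One saddle point has O9 with a charge of -0.45 e at the transition state of the substituted carbon at oxygen path, C3 with a charge of -0.28 e and C8 with a charge of 0.00 e. The other has O9 with a charge of -0.43 e at the transition state of the substituted carbon at carbon path, C8 with a charge of -0.13 e and C3 with a charge of -0.16 e.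

Now the two rings as products. The reaction energy in electronic energy between the separate, relaxed molecules of the two sides at ωB97M-V/def2-TZVP//B3LYP-D3(BJ)/def2-SVP in the gas phase on the substituted carbon at carbon path, -49.1 kcal/mol, is higher than that on the substituted carbon at oxygen path, -50.6 kcal/mol.

One last question: what do the barriers come to on the method that built the geometries? The barrier in electronic energy above the separated molecules at B3LYP-D3(BJ)/def2-SVP in the gas phase on the substituted carbon at carbon path, 8.3 kcal/mol, is higher than that on the substituted carbon at oxygen path, 6.7 kcal/mol.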